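`CC(=O)c1ccc(/[C:8](=[CH:5]/[CH:7]=[CH2:4])[CH:2]=[CH2:3])cc1>>CC(=O)c1ccc([C:8]2=[CH:2][CH2:3][CH2:4][CH:7]=[CH:5]2)cc1`

`CC(=O)N/[C:8](=[CH:5]/[CH:7]=[CH2:4])[CH:2]=[CH2:3]>>CC(=O)N[C:8]1=[CH:2][CH2:3][CH2:4][CH:7]=[CH:5]1`

The two reactions shown share their class: either one, taken from left to right as drawn, is a 6 pi electrocyclic ring closure.

Common to both: a chain of six carbons, read in the order C3, C2, C8, C5, C7, C4, with one substituent on C8. On the left-hand side of each reaction this chain is open, with double bonds at C2-C3, C5-C8 and C4-C7, and a methylene end at each of C3 and C4. The right-hand side of each reaction is a six-membered carbon ring with two double bonds in it and the substituent on one of its double-bonded carbons.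

Now what differs between the two sides, the same for both members. The right-hand side has a bond the left-hand side lacks: C4-C3 forms, joining the two methylene ends. C2-C3, C4-C7 and C5-C8 each drop to a single bond. C7-C5 and C8-C2 each rise to a double bond. No pair of atoms bonded on the left comes apart on the right.

The one group that is changed is the substituent. In the 4-acetylphenyl member, a phenyl ring is bound to C8 through one ring carbon and has an acetyl group at the para position. In the acetamido member, an amide nitrogen is bound directly to C8 and carries one hydrogen and an acetyl group. On both sides of both reactions the group sits on C8, an atom whose bonds change: C5-C8 and C8-C2 each have it as an end. C8 lies two bonds from C3 and three bonds from C4.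

Right-hand side less left-hand side, taken between the reactant and the product, each at its lowest located minimum: that is either member's reaction energy; lower means more negative or less positive, and a lower member is named only where the two differ by more than 1.0 kcal/mol; only the level changes; the reaction energies stay electronic and in the gas phase; the same structures, those optimised at B3LYP-D3(BJ)/def2-SVP, are used at both levels.

The reaction energies at B3LYP-D3(BJ)/def2-SVP are -18.8 kcal/mol (the 4-acetylphenyl member) and -17.6 kcal/mol (the acetamido member): a difference of 1.2 kcal/mol, and the 4-acetylphenyl member lies lower.

At ωB97M-V/def2-TZVP the reaction energy of the 4-acetylphenyl member is -21.0 kcal/mol and that of the acetamido member -20.6 kcal/mol: too close to call, the difference being 0.4 kcal/mol.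

Run the acetamido member's reaction forwards and the 4-acetylphenyl member's backwards, on paper: the energy of that exchange is the acetamido member's reaction energy less the 4-acetylphenyl member's.

The 4-acetylphenyl member's reaction energy shifts by -2.2 kcal/mol between B3LYP-D3(BJ)/def2-SVP and ωB97M-V/def2-TZVP; the acetamido member's shifts by -3.0 kcal/mol; the difference between the two changes by 0.8 kcal/mol, from +1.2 kcal/mol to +0.4 kcal/mol.

For this class the count runs over 146 pairs, which draw on 97 reactions: signs aside, the median is 2.6 kcal/mol for a reaction energy's shift and 0.6 kcal/mol for a difference's change, and 1.9 kcal/mol bounds the change in eight pairs out of ten; for the 101 pairs that can be ranked at B3LYP-D3(BJ)/def2-SVP, the ranking at ωB97M-V/def2-TZVP is the same in 58, reversed in none and too close to call in 43; this pair is one of the pairs counted for the class.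

On a further pair from this class, no correction is applied: the difference at B3LYP-D3(BJ)/def2-SVP is taken over at ωB97M-V/def2-TZVP, and eight times out of ten that misses by 1.9 kcal/mol or less; in 58 of the 101 ranked pairs the lower member stays the same; a difference changes by 0.6 kcal/mol in the median, a reaction energy on its own shifts by 2.6 kcal/mol: at least twice as much; agreement between the two settings is counted; the accuracy of either level is a separate matter.

This pair: a change of 0.8 kcal/mol in the difference, within the 1.9 kcal/mol that covers eight pairs in ten; and a ranking is possible at B3LYP-D3(BJ)/def2-SVP (the 4-acetylphenyl member lower) but not at ωB97M-V/def2-TZVP.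

How often such an estimate holds was counted on some computed cases of the class; for further cases it may hold less often.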